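How high is the barrier of this step, and which of the many numbers one could quote is the barrier?

Start with the drawing: `CO[C:8]1=[CH:3]C[CH:2]=[CH:4]1.c1coc(C[CH:9]=[O:7])n1>>CO[C:8]1=[CH:4][C@@H:2]2C[C@H:3]1[O:7][C@@H:9]2Cc1ncco1`. The methoxy group sits on C8, which is bonded to both C3 and C4 in a five-membered ring. A ring methylene links C3 to C2. C9 is the aldehyde carbon, doubly bonded to O7, and it carries a methylene group that leads to the oxazole ring. Two bonds form, C2-C9 and C3-O7. C4-C8 rises to a double bond. C9-O7 drops to a single bond, C8-C3 drops to a single bond and C2-C4 drops to a single bond.

As drawn, from left to right, this step is a hetero-Diels-Alder reaction of a diene with a heterodienophile.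

From these structures the forecaster reasoned that a carbonyl group was a poor dienophile. It expected the methoxy group to raise the reactivity of the diene. The forecaster judged that pairing O7 with C3 would make poor use of the polarisation. The forecaster concluded that the barrier should stand above that of a simple alkene dienophile. For the overall energy, it reasoned that two sigma bonds would replace two pi bonds. The forecaster thought the carbon-oxygen pi bond would be a strong one to give up. The forecaster expected a moderately downhill step.

Now for numbers, and one convention comes ahead of them: unless something else is named, barriers are counted from the separated molecules and given in electronic energy, in the gas phase, at ωB97M-V/def2-TZVP//B3LYP-D3(BJ)/def2-SVP. The calculation gives the step a barrier that comes to 20.0 kcal/mol in electronic energy above the separated molecules at ωB97M-V/def2-TZVP//B3LYP-D3(BJ)/def2-SVP in the gas phase. The blind forecast of 24.0 kcal/mol for the barrier in electronic energy above the separated molecules at ωB97M-V/def2-TZVP//B3LYP-D3(BJ)/def2-SVP in the gas phase came out 4.0 kcal/mol too high.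

Keep the same saddle point and change the kind of energy. Zero-point energy is the vibrational energy that a molecule keeps even at absolute zero. With that term included, the step has a barrier that comes to 22.4 kcal/mol in electronic energy with zero-point energy above the separated molecules at ωB97M-V/def2-TZVP//B3LYP-D3(BJ)/def2-SVP in the gas phase. Enthalpy brings a barrier that comes to 21.5 kcal/mol in enthalpy above the separated molecules at ωB97M-V/def2-TZVP//B3LYP-D3(BJ)/def2-SVP in the gas phase. Free energy comes next, and the harmonic treatment yields a barrier that comes to 35.8 kcal/mol in free energy (harmonic, 1 atm) above the separated molecules at ωB97M-V/def2-TZVP//B3LYP-D3(BJ)/def2-SVP in the gas phase. At the other standard state, that treatment yields a barrier that comes to 33.9 kcal/mol in free energy (harmonic, 1 M) above the separated molecules at ωB97M-V/def2-TZVP//B3LYP-D3(BJ)/def2-SVP in the gas phase. Treating the low modes after Grimme brings a barrier that comes to 36.8 kcal/mol in free energy (low modes after Grimme, 1 atm) above the separated molecules at ωB97M-V/def2-TZVP//B3LYP-D3(BJ)/def2-SVP in the gas phase. The same treatment at the other standard state brings a barrier that comes to 34.9 kcal/mol in free energy (low modes after Grimme, 1 M) above the separated molecules at ωB97M-V/def2-TZVP//B3LYP-D3(BJ)/def2-SVP in the gas phase.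

Now keep the geometries and change the level of theory. Side by side, one set of structures, the saddle point and the minima on both sides as optimised at B3LYP-D3(BJ)/def2-SVP, gives a barrier in electronic energy above the separated molecules in the gas phase of 15.5 kcal/mol at B3LYP-D3(BJ)/def2-SVP, 15.5 kcal/mol at PBE0-D3(BJ)/def2-TZVP, 19.8 kcal/mol at ωB97X-D/6-311+G(d,p), 21.6 kcal/mol at ωB97X-D/def2-TZVP and 20.0 kcal/mol at ωB97M-V/def2-TZVP. Taking the levels in turn, set against B3LYP-D3(BJ)/def2-SVP, PBE0-D3(BJ)/def2-TZVP//B3LYP-D3(BJ)/def2-SVP moves the barrier, counted from the separated molecules, by 0.0 kcal/mol: the two values count as about the same; both barriers are in electronic energy in the gas phase. Next, set against B3LYP-D3(BJ)/def2-SVP, ωB97X-D/6-311+G(d,p)//B3LYP-D3(BJ)/def2-SVP raises the barrier, counted from the separated molecules, by 4.3 kcal/mol; both barriers are in electronic energy in the gas phase. Then, set against B3LYP-D3(BJ)/def2-SVP, ωB97X-D/def2-TZVP//B3LYP-D3(BJ)/def2-SVP raises the barrier, counted from the separated molecules, by 6.1 kcal/mol; both barriers are in electronic energy in the gas phase.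

That leaves the question of where the step leads. The step shows a reaction energy that comes to -15.0 kcal/mol in electronic energy between the separate, relaxed molecules of the two sides at ωB97M-V/def2-TZVP//B3LYP-D3(BJ)/def2-SVP in the gas phase. The blind forecast of -12.0 kcal/mol for the reaction energy in electronic energy between the separate, relaxed molecules of the two sides at ωB97M-V/def2-TZVP//B3LYP-D3(BJ)/def2-SVP in the gas phase came out 3.0 kcal/mol too high. The path shows a reaction energy that comes to -5.1 kcal/mol in electronic energy between the minima at the two ends of the path at ωB97M-V/def2-TZVP//B3LYP-D3(BJ)/def2-SVP in the gas phase. The same path has a reaction energy that comes to -0.8 kcal/mol in electronic energy between the minima at the two ends of the path at B3LYP-D3(BJ)/def2-SVP in the gas phase.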